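Here is what I see on the page: `C[C:6]#[N+:4][CH2-:2].C/[CH:3]=[CH:9]\C1OCCO1>>C[C:6]1=[N:4][CH2:2][C@H:3](C)[C@@H:9]1C1OCCO1`.

The forecaster thought at once of a dipole whose two ends should both bond to the double bond in one transition state to unequal extents. The step drawn here, read from left to right, is a 1,3-dipolar cycloaddition of a nitrile ylide to an alkene. Partner A is `[CH2-:2][N+:4]#[C:6]C`, which bears C2, N4 and C6, and partner B is `C/[CH:3]=[CH:9]\C1OCCO1`, which bears C3 and C9.

I read the drawing before anything else. Partner A is a short chain: C2, then N4, then C6. C2 is a methylene carbon with a formal negative charge. N4 has the formal positive charge. C6 carries a methyl group. In partner B, a cis double bond joins C3 and C9. C3 bears a methyl group. C9 bears the acetal ring. Two bonds form, C6-C9 and C2-C3. C9-C3 drops to a single bond, and N4-C6 drops from a triple to a double bond. The product holds a new ring of five atoms, and that ring is a cyclic imine. That much I can commit to from the drawing alone.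

The forecaster reasoned that C2 should be strongly nucleophilic, like a carbanion. It judged C6 to be a carbene-like carbon on its way to becoming the imine carbon. The forecaster thought the alkene should be essentially unactivated, with only a methyl group on C3 and a weak inductive acceptor on C9. It expected the filled orbital of partner A, concentrated on C2, to push into the empty orbital of partner B. The forecaster concluded that C2-C3 should lead and that C6-C9 should lag. It expected an uneven geometry with C2-C3 distinctly shorter than C6-C9.

The position of the saddle point came next. The forecaster judged that a nitrile ylide should be a high-energy, very reactive dipole. It expected the ring closure to be strongly exothermic. The forecaster concluded that the transition state should be reached before much bond formation, and that it should therefore be early.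

The barrier came last. The forecaster reasoned that joining two molecules should add an entropic cost through lost translational and rotational freedom. It reasoned that the acetal ring on C9 should add some resistance near the lagging C6 end.

I leave the forecast there and go to the saddle point. I make sure it is a true saddle point: the calculation gives it a single imaginary frequency of 282i cm-1. The optimised structure has a C6-C9 distance of 2.45 Å at the transition state. The forecast of 2.52 Å for C6-C9 came out 0.07 Å too long, which counts as a hit. Now the second forming bond: the same structure has a C2-C3 distance of 2.54 Å. The forecast of 2.22 Å for C2-C3 came out 0.32 Å too short.

I set the two distances side by side: C6-C9 at the transition state, 2.45 Å, is shorter than C2-C3, 2.54 Å. The blind forecast that C2-C3 would be distinctly shorter than C6-C9 does not hold. The motion along the path comes next. In that motion, of the stretching of the two forming bonds in the imaginary mode, C2-C3 makes up 68%.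

I need a yardstick for the bonds now: by bond order is meant the Wiberg bond order in the IAO basis, at B3LYP-D3(BJ)/def2-SVP. At the saddle point I read a C6-C9 bond order of 0.20 at the transition state and a C2-C3 bond order of 0.22. The drawn framework of the dipole and the alkene carries a C9-C3 bond order of 1.67 and a C2-N4 bond order of 1.43. Next I put each forming bond on its own scale: C6-C9 stands at 21% of its change in bond order, and C2-C3 stands at 23% of its change in bond order. At the transition state, C2-C3 and C6-C9 are about equally far along, and the structure has a synchronicity of 0.96 at the transition state. The two forming bonds have made 22% of their change in bond order on average at the transition state. The blind forecast that the transition state would be early holds: this is an early transition state.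

Energies are the next thing I want. I fix the convention before I touch one: unless the sentence names something else, read every energy as free energy (low modes after Grimme, 1 M) at ωB97M-V/def2-TZVP on geometries from B3LYP-D3(BJ)/def2-SVP in the gas phase and every barrier as measured from the separated molecules. I begin with the price of deforming each partner into its saddle-point shape: the electronic distortion energy of partner B at B3LYP-D3(BJ)/def2-SVP in the gas phase, 4.6 kcal/mol, is smaller than that of partner A, 9.9 kcal/mol. Against that cost stands an electronic interaction energy of -13.6 kcal/mol between the two distorted partners at the transition state at B3LYP-D3(BJ)/def2-SVP in the gas phase. Then I look at the two ends of the step, and the calculation gives a -61.2 kcal/mol reaction energy at ωB97M-V/def2-TZVP//B3LYP-D3(BJ)/def2-SVP in the gas phase, in free energy (low modes after Grimme, 1 M), between the separate, relaxed molecules of the two sides.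

One number remains, the barrier itself. On the geometries optimised at B3LYP-D3(BJ)/def2-SVP, the saddle point's and those of the minima on both sides, the barrier in free energy (low modes after Grimme, 1 M) above the separated molecules in the gas phase comes to 13.2 kcal/mol at B3LYP-D3(BJ)/def2-SVP, 15.4 kcal/mol at M06-2X/6-311+G(d,p), 16.8 kcal/mol at M06-2X/def2-TZVP, 18.3 kcal/mol at ωB97X-D/def2-TZVP and 16.8 kcal/mol at ωB97M-V/def2-TZVP. The blind forecast of 20.0 kcal/mol for the barrier in free energy (low modes after Grimme, 1 M) above the separated molecules at ωB97M-V/def2-TZVP//B3LYP-D3(BJ)/def2-SVP in the gas phase came out 3.2 kcal/mol too high.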